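`C1CC([C@H:8]2[CH:1]=[N:4][CH2:3]2)C1`

A cyclobutyl group sits on C8, a ring atom of the reactant, and the reaction as drawn is `C1CC([C@H:8]2[CH:1]=[N:4][CH2:3]2)C1>>C1CC(/[CH:8]=[CH:1]\[N:4]=[CH2:3])C1`.

The step drawn here, read from left to right, is a four-electron ring opening of a 1-azetine.

What does the reactant carry? Its four-membered ring holds three carbons and one nitrogen. C1 and N4 share the ring's double bond. C1 bears one hydrogen, and N4 bears neither hydrogen nor substituent, its two neighbours being C1 and C3. C3 is a methylene group standing between N4 and C8. C8 bears one hydrogen and the cyclobutyl group, and it is the stereocentre as drawn.

What is the cyclobutyl group? It is an all-carbon four-membered ring, attached through one of its ring carbons. It is the one substituent on the azetine ring; everything else there is hydrogen.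

Which bonds change? All the changes lie among C1, N4, C3 and C8. C8-C3 breaks, and the azetine ring opens. C8-C1, single as drawn in the reactant, rises to a double bond. N4-C3, also single as drawn, rises to a double bond. C1-N4 drops to a single bond. One bond breaks, and no two atoms that were apart become bonded.

What stays as it was? The cyclobutyl ring takes part in none of these changes, and its link to the old ring remains a single bond. Every hydrogen remains on its own atom.

What is new in the product? It is an open chain of four heavy atoms, and the cyclobutyl ring is the one ring in it. C3 is now a terminal methylene group on N4. C8 and C1 each bear one hydrogen, and the cyclobutyl group and N4 stand cis across the C8-C1 double bond as drawn.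

B3LYP-D3(BJ)/def2-SVP for energies, geometries and harmonic frequencies alike, an ideal gas at 298.15 K and 1 atm; in this class one molecule passes through the saddle point, and barriers count from the reactant at its lowest located minimum. A Gibbs free energy of activation adds to the electronic barrier the changes in zero-point energy, thermal enthalpy and, times minus the temperature, entropy. 36.5 kcal/mol in electronic energy, 34.9 kcal/mol in free energy: a correction of -1.6 kcal/mol. Four in five of 329 counted reactions of the class show a correction from -2.4 kcal/mol to -1.1 kcal/mol, median -1.6 kcal/mol; here it lies inside that range. Among these reactions a correction of -1.6 kcal/mol brought the electronic barrier to the one in free energy, within a margin of 0.8 kcal/mol, in at least four cases in five. 36.5 kcal/mol less 1.6 kcal/mol leaves 34.9 kcal/mol; computed: 34.9 kcal/mol; the gap, 0.0 kcal/mol, lies inside the margin.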